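`C[N+:8]([B-:6](F)(F)[CH2:2][C:1](c1cccc(F)c1)=[CH2:4])=[CH2:3]`

The bond to be made is C4-C3 and the bond to be broken is C2-B6, in the reaction `C[N+:8]([B-:6](F)(F)[CH2:2][C:1](c1cccc(F)c1)=[CH2:4])=[CH2:3]>>C[N:8]([B:6](F)F)[CH2:3][CH2:4][C:1](c1cccc(F)c1)=[CH2:2]`. As drawn, from left to right, this step is a transfer of the allyl group from boron to the imine carbon within the adduct of an allylborane with an imine, over a ring of six, giving an aminoborane.

What stands at each end of the new bond? C3 is a methylene end, doubly bonded to N8, and N8 carries the formal positive charge and a methyl group. C4 is a second methylene end, doubly bonded to C1.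

What links these two ends within one molecule? N8 is bonded to B6, which carries the formal negative charge and two fluorines. B6 is bonded to C2, a methylene carbon, and C2 is bonded to C1. C1 also bears the meta-fluorophenyl group. The chain from C3 through N8, B6, C2 and C1 reaches C4.

Which other drawn bonds change? C1-C2 rises to a double bond, C4-C1 drops to a single bond, and N8-C3 drops to a single bond.

What is new in the product? C4-C3 links N8 through two methylene carbons to C1, and C2 is now a terminal methylene on C1. B6 is three-coordinate, with two fluorines and N8 as its neighbours, and both B6 and N8 are formally neutral.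

Geometries from B3LYP-D3(BJ)/def2-SVP; on them electronic energies in the gas phase, barriers from the reactant at its lowest located minimum. The transition state computed for this step is a boat; the chair lies lower in energy. This step's barrier reads 12.6 kcal/mol at B3LYP-D3(BJ)/def2-SVP and 13.6 kcal/mol at B3LYP-D3(BJ)/def2-TZVP, a move by +1.0 kcal/mol. In its class 192 steps are computed alike, median move +1.4 kcal/mol; eight of ten of those steps lie between +1.0 kcal/mol and +1.9 kcal/mol: this step lies at the lower edge of that span. The barrier at B3LYP-D3(BJ)/def2-TZVP of a next step computed alike is estimated by its barrier at B3LYP-D3(BJ)/def2-SVP with the class's median added, give or take 0.5 kcal/mol: in the class itself that held for eight of ten or more of the steps. This step's own barriers, 12.6 kcal/mol at B3LYP-D3(BJ)/def2-SVP and 13.6 kcal/mol at B3LYP-D3(BJ)/def2-TZVP, differ by 1.0 kcal/mol; the median puts the sum at 14.0 kcal/mol, a distance of 0.4 kcal/mol: within the allowance. The 192 steps counted include this step.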